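`COC(OC)/[CH:3]=[CH:5]/[CH2:1][O:2][C:6](C)=[CH2:9]`

One bond has to be made and one has to be broken: C9-C3 forms and O2-C1 breaks. In the same step, C6-O2 rises to a double bond and C1-C5 rises to a double bond, while C9-C6 drops to a single bond and C5-C3 drops to a single bond. With its labels, the whole change is `COC(OC)/[CH:3]=[CH:5]/[CH2:1][O:2][C:6](C)=[CH2:9]>>COC(OC)[C@H:3]([CH2:9][C:6](C)=[O:2])[CH:5]=[CH2:1]`. The six atoms C9, C6, O2, C1, C5 and C3 make up a ring at the transition state, and that ring has the shape of a boat.

The reactant `C=C(C)OC/C=C/C(OC)OC` is an open-chain ether, labelled `COC(OC)/[CH:3]=[CH:5]/[CH2:1][O:2][C:6](C)=[CH2:9]`. O2 is the ether oxygen, with a carbon neighbour on each side. On one side stands C1, a methylene carbon joined to C5. C5 and C3 share a carbon-carbon double bond, drawn (E), and each of them carries one hydrogen. C3 also bears a dimethyl acetal carbon, which holds one hydrogen and two methoxy groups. On the other side of O2 stands C6, which bears a methyl group and is double-bonded to C9, a terminal methylene carbon. Of the six reacting atoms, C6 and C3 are the two with a substituent other than hydrogen. The reactant has no stereocentre as drawn.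

The product `C=C[C@@H](CC(C)=O)C(OC)OC` is an open-chain ketone, labelled `COC(OC)[C@H:3]([CH2:9][C:6](C)=[O:2])[CH:5]=[CH2:1]`. O2 is its carbonyl oxygen, on C6, and the methyl group remains on C6. C9 is a methylene carbon between C6 and C3. C3 is a stereocentre, drawn as one configuration, and holds a hydrogen, the acetal carbon, C9 and C5. The acetal group remains on C3 with both methoxy groups. C5 and C1 share a terminal double bond, with C1 as its methylene end.

This reaction's class has a card, which rests on 42 reactions of our own computing; each is, as drawn, a Claisen-type [3,3]-sigmatropic rearrangement of an allyl vinyl or allyl aryl ether, sulfide or amine, and has a path that joins its two ends; all of them are computed here along the path that passes through a boat-shaped saddle point, start from a 2,6-disubstituted allyl vinyl ether, and vary in the (E) group on the end carbon of the allyl part, with a methyl group on the oxygen-bearing vinyl carbon. At ωB97M-V/def2-TZVP//B3LYP-D3(BJ)/def2-SVP in the gas phase, all energies are electronic; a barrier counts from the minimum at the reactant end of the path. The card's barriers have a median of 34.9 kcal/mol; eight of ten lie between 33.7 kcal/mol and 35.5 kcal/mol. The card's test on itself: each member is left out in turn and given the median of the others; the mean absolute error is 0.5 kcal/mol, and 98% of the estimates lie within two kcal/mol. Left out in its turn, this reaction is given 35.0 kcal/mol. The calculation gives a barrier of 34.9 kcal/mol. Against the card's middle eight tenths this barrier lies inside the span. The estimate missed by 0.1 kcal/mol, too high; that is smaller than the card's mean error of 0.5 kcal/mol. At the saddle point, for C9-C3 eight of ten of the card's reactions have 2.38 Å to 2.45 Å, the card estimates 2.42 Å, and the calculation gives 2.39 Å; for O2-C1 eight of ten of the card's reactions have 1.93 Å to 2.02 Å, the card estimates 1.97 Å, and the calculation gives 1.93 Å. Judged by how far the bond changes have come, the transition state is central.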